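Look at the reactant, `C#C[C@@H:8]([OH:4])[CH:7]=[O:1]`, and see what sits around the reacting atoms. C8 carries an ethynyl group, the hydrogen H8 and the hydroxyl oxygen O4, which bears H4. Next door is C7, the carbon of an aldehyde group, double-bonded to O1. Now the product, `C#C[C:8](=[O:4])[CH2:7][OH:1]`. What has to change? C7-H8 forms and C8-H8 breaks; O1-H4 forms and O4-H4 breaks. O4-C8 rises to a double bond, and C7-O1 drops to a single bond. Two hydrogens change places, one between the carbons and one between the oxygens.

What would you expect from the drawings alone? A forecaster reasoned that handing a proton from one oxygen to another should be easy. It reasoned that this transfer would prepare both carbons for the shift of H8. The forecaster therefore expected O1-H4 to be the further along of the two forming bonds at the saddle point, with H4 close to O1. H8 was expected to bridge the two carbons about evenly, a little nearer C8. For the barrier, the forecaster thought that a hydrogen bridging two adjacent carbons would be costly. It reasoned that the ethynyl group would help the carbonyl group arising at C8, and that the loosened bonds to hydrogen would take something off through zero-point energy.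

Bond orders (Wiberg, IAO basis) and IAO charges are ours, at B3LYP-D3(BJ)/def2-SVP on the geometries of the data set of Grambow, Pattanaik and Green, as is any energy named at that level. The saddle point and the energies at ωB97X-D3/def2-TZVP are that set's own: electronic energies with zero-point energy in the gas phase, each side as the set optimised it. The set checked that the motion of the imaginary mode fits the bonds that change, and it reports no path followed down from the saddle point.

How do the reacting atoms sit at the saddle point? They form a ring of six atoms, and the optimised structure has 1.26 Å for C7-H8 and 1.64 Å for O1-H4 and 1.57 Å for C8-H8 and 1.03 Å for O4-H4 at the transition state. The guess that H8 would sit a little nearer C8 does not hold: it is nearer C7. Set the oxygen side against the reactant, which has O4-H4 measuring 0.97 Å in the reactant. For the carbon side, the product has C7-H8 measuring 1.10 Å in the product. On the hydrogen between the carbons, the blind forecast of 1.36 Å for C7-H8 at the transition state was 0.10 Å too long, which counts as a hit. The forecast of 1.17 Å for O1-H4 was 0.47 Å too short.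

How far has each bond come? On the carbon side, C8-H8 has made 70% of its change in bond order, and C7-H8 has made 59% of its change in bond order. On the oxygen side, O4-H4 has made 21% of its change in bond order, and O1-H4 has made 19% of its change in bond order. Concerning the two forming bonds, the blind forecast that O1-H4 would be further along than C7-H8 at the transition state does not hold: at the transition state, C7-H8 is further along than O1-H4. Over all four, the four forming and breaking bonds have made 42% of their change in bond order on average at the transition state, and the saddle point is central.

Where does the charge go while H4 stays by O4? The calculation puts -0.35 e on O1 in the reactant and -0.56 e on O1 at the transition state. For C8 you find 0.05 e on C8 in the reactant and 0.25 e on C8 at the transition state.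

How high is the climb? The data set has a barrier of 39.0 kcal/mol above the reactant. As to that height, the blind forecast of 42.0 kcal/mol for the barrier was 3.0 kcal/mol too high. The two sides compare with a reaction energy of -4.4 kcal/mol. The way back has a 43.4 kcal/mol reverse barrier above the product.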